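`Cl[C:5]#[N+:9][O-:3].C[C:2](C)=[N:8]CC#N>>C[C:2]1(C)[O:3][N:9]=[C:5](Cl)[N:8]1CC#N`

`C=C[C:5]#[N+:9][O-:3].C[C:2](C)=[N:8]CC#N>>C=C[C:5]1=[N:9][O:3][C:2](C)(C)[N:8]1CC#N`

The two reactions shown share their class: either one, taken from left to right as drawn, is a 1,3-dipolar cycloaddition of a nitrile oxide to an imine.

Both the chloro member and the vinyl member start from the same imine: C2 carries two methyl groups and a double bond to N8, and N8 carries a methylene group bearing a cyano group. Its partner on the left-hand side is a nitrile oxide in each case, with C5 triple-bonded to N9, and N9, formally positive, bonded to O3, formally negative. The right-hand side is one molecule, a ring of five atoms running O3, N9, C5, N8, C2, with no formal charges. Two bonds are new there: C5-N8 forms and O3-C2 forms, which closes the ring. N8-C2 drops to a single bond. C5-N9 is triple on the left and double on the right. No drawn bond is gone outright. The one changed group is the substituent on C5: a chlorine atom in the chloro member, a vinyl group in the vinyl member. On the left it sits on the nitrile oxide carbon C5; on the right it sits on the ring carbon C5, between N9 and N8. On both sides it stands directly on an atom whose bonds change.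

Reactants and products keep the structures optimised at B3LYP-D3(BJ)/def2-SVP, at whichever level their energy is computed; which member has the lower, that is the more negative, reaction energy is said only for differences above 1.0 kcal/mol; what is compared throughout is the electronic reaction energy in the gas phase; right-hand side less left-hand side, taken between the separate, relaxed molecules of the two sides: that is either member's reaction energy.

At M06-2X/def2-TZVP the chloro member shows a reaction energy of -51.4 kcal/mol, the vinyl member one of -40.8 kcal/mol; the chloro member's reaction energy is the lower of the two, by 10.6 kcal/mol.

The chloro member has a reaction energy of -54.9 kcal/mol at ωB97M-V/def2-TZVP, the vinyl member one of -44.1 kcal/mol; the chloro member's reaction energy is the lower of the two, by 10.8 kcal/mol.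

The difference, the vinyl member's reaction energy less the chloro member's, is what a formal exchange would cost or give: the vinyl member's reaction forwards together with the chloro member's backwards.

On going from M06-2X/def2-TZVP to ωB97M-V/def2-TZVP the reaction energy of the chloro member shifts by -3.5 kcal/mol, the one of the vinyl member by -3.3 kcal/mol; the difference reads +10.6 kcal/mol at M06-2X/def2-TZVP and +10.8 kcal/mol at ωB97M-V/def2-TZVP and so changes by 0.2 kcal/mol.

Within the class (79 counted pairs from 66 reactions), the median sizes are 2.7 kcal/mol for the shift of a reaction energy and 0.9 kcal/mol for the change of a difference; in eight pairs out of ten the change stays at 1.3 kcal/mol or less; ranking is possible at M06-2X/def2-TZVP for 64 pairs: at ωB97M-V/def2-TZVP the ranking comes out the same in 57, opposite in none, too close to call in 7; this pair is part of that count.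

If a further pair from the class is to be judged, the difference at M06-2X/def2-TZVP serves as the estimate at ωB97M-V/def2-TZVP, to within 1.3 kcal/mol eight times out of ten; of the 64 ranked pairs the ranking survives in 57; one reaction energy alone shifts by 2.7 kcal/mol in the median, at least double the 0.9 kcal/mol of a difference; whether either level is right in itself, these counts do not say.

Held against that rule, this pair's difference changes by 0.2 kcal/mol, within the rule's 1.3 kcal/mol; the ranking is the same both times: the chloro member lies lower at M06-2X/def2-TZVP and at ωB97M-V/def2-TZVP.

How often such an estimate holds was counted on some computed cases of the class; for further cases it may hold less often.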